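Picture yourself handed two drawings and nothing else. On seeing them, the forecaster thought of a substitution at a saturated carbon, with the sulfur anion expected to come in opposite the chlorine. Here is what it had to work with: `CC(C)(C)[S-:1].C[CH2:9][Cl:3]>>CC(C)(C)[S:1][CH2:9]C.[Cl-:3]`. To fix names, partner A is `CC(C)(C)[S-:1]`, which bears S1, and partner B is `C[CH2:9][Cl:3]`, which bears Cl3 and C9. Two bonds change in the drawing. S1-C9 forms, and C9-Cl3 breaks.

How did the forecaster get to a barrier? The forecaster reasoned that a large, soft and polarizable sulfur anion should be a good nucleophile toward a primary alkyl chloride. It reasoned that the three methyl groups would sit back from the reacting centre and should cost only a small amount. The forecaster judged that the one alkyl substituent on the attacked carbon would add only slightly to the climb. Against this, the forecaster held that chloride would be a moderate leaving group. It thought that the polar medium should stabilise the localised charge of the starting anion more than the spread-out charge of the transition state, so that the barrier would be pushed up. The guess for the barrier was expected to come from weighing these effects against each other.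

And the geometry? The forecaster expected both partial bonds to be stretched by a like fraction of their normal lengths. It reasoned that the sulfur would engage from farther out since it is the softer and more polarizable atom. The forecaster argued that a strong nucleophile and an energy-releasing reaction should keep the transition state from being late, and it concluded that the saddle point would be central.

Now let us turn to the calculation, geometry to begin with. What does the saddle point look like? The calculation gives lengths of 2.75 Å for S1-C9 and 2.25 Å for C9-Cl3 at the transition state. For reference, it gives C9-Cl3 measuring 1.84 Å at the reactant end of the path and S1-C9 measuring 1.84 Å at the product end of the path. The saddle point carries a single imaginary frequency of 418i cm-1, and along the path the bonds change in one stage.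

How far have the bonds changed there? You need a convention before you can ask that: the charges are IAO charges and the bond orders are of Wiberg's kind, in the IAO basis, at B3LYP-D3(BJ)/ma-def2-SVP (no p functions on hydrogen). With it, the calculation gives an S1-C9 bond order of 0.32 at the transition state and a C9-Cl3 bond order of 0.52. On average, the two forming and breaking bonds have made 38% of their change in bond order on average. Where has the charge gone? The calculation finds that partner A has given up 0.26 e of charge at the transition state.

Energies need a convention of their own: energies are given in electronic energy at M06-2X/def2-TZVP//B3LYP-D3(BJ)/ma-def2-SVP (no p functions on hydrogen) in a conductor-like polarizable continuum model of acetonitrile, unless something else is named, and a barrier is counted from the separated molecules; the geometries were optimised in that medium too. How high is the climb? The calculation gives a 14.1 kcal/mol barrier in electronic energy above the separated molecules at M06-2X/def2-TZVP//B3LYP-D3(BJ)/ma-def2-SVP (no p functions on hydrogen) in a conductor-like polarizable continuum model of acetonitrile. For the whole reaction it gives a reaction energy of -32.2 kcal/mol in electronic energy between the separate, relaxed molecules of the two sides at M06-2X/def2-TZVP//B3LYP-D3(BJ)/ma-def2-SVP (no p functions on hydrogen) in a conductor-like polarizable continuum model of acetonitrile. What does each molecule pay to reach its shape at the saddle point? According to the calculation, the electronic distortion energy of partner B at B3LYP-D3(BJ)/ma-def2-SVP (no p functions on hydrogen) in a conductor-like polarizable continuum model of acetonitrile, 15.3 kcal/mol, is larger than that of partner A, 0.1 kcal/mol.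

Now you can go through the guesses one at a time. On the barrier: the blind forecast of 15.0 kcal/mol for the barrier in electronic energy above the separated molecules at M06-2X/def2-TZVP//B3LYP-D3(BJ)/ma-def2-SVP (no p functions on hydrogen) in a conductor-like polarizable continuum model of acetonitrile came out 0.9 kcal/mol too high, which counts as a hit. On the forming bond: the blind forecast of 2.45 Å for S1-C9 at the transition state came out 0.30 Å too short. On the breaking bond: the forecast of 2.33 Å for C9-Cl3 came out 0.08 Å too long, which counts as a hit. On the place of the saddle point along the path: the blind forecast that the transition state would be central does not hold: the saddle point is early.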